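`N#C[c:2]1[cH:1][cH:6]o[cH:4]1.c1csc([CH:5]=[O:7])c1`

Which bonds have to be made between C4, C5, C6 and O7, and which bonds are lost, in `N#C[c:2]1[cH:1][cH:6]o[cH:4]1.c1csc([CH:5]=[O:7])c1>>N#C[C:2]1=[CH:1][C@@H:6]2O[C@H:4]1[C@H:5](c1cccs1)[O:7]2`?

As drawn, from left to right, this step is a hetero-Diels-Alder reaction of a diene with a heterodienophile.

What are the two molecules on the left? One is a furan with a cyano group on its ring. The cyano group stands on C2, which is bonded to C4, while C1 lies between C2 and C6. C4 and C6 each carry one hydrogen and are the two ring carbons bonded to the ring oxygen. The other molecule is a thiophene with an aldehyde group on its ring. Its aldehyde carbon C5 bears one hydrogen and the thiophene ring, and is double-bonded to O7.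

Which bonds are new? C4-C5 forms and C6-O7 forms. Two bonds form and none breaks: the aldehyde carbon joins C4, and the aldehyde oxygen joins C6.

Which bonds change their drawn order? C5-O7 drops to a single bond. C4-C2 and C1-C6 each drop to a single bond, and C2-C1 rises to a double bond.

What stands on the right? It is one bridged bicyclic molecule with C4 and C6 as bridgeheads. Three bridges link them: the ring oxygen, the pair C2 and C1, and the pair C5 and O7. C6 now bears two oxygens, and C4, C5 and C6 are drawn as stereocentres.

Both reaction energies are taken between the separate, relaxed molecules of the two sides, the reactant side's energy being taken off the product side's; energies, geometries and harmonic frequencies alike come from B3LYP-D3(BJ)/def2-SVP, gas phase; in this class two molecules become one; free energies are for ideal gases at 298.15 K, each species at 1 atm.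

The electronic reaction energy of this step, 10.4 kcal/mol, becomes 27.0 kcal/mol in free energy: the correction amounts to +16.6 kcal/mol.

The entropy term alone comes to +14.3 kcal/mol: the product is one molecule where two moved and turned freely, and that motion is now vibration; the rest of the correction, +2.3 kcal/mol, is zero-point energy and thermal enthalpy.

Class aside, over 22,021 computed steps in which two molecules become one, none larger than 28 non-hydrogen atoms, +18.1 kcal/mol is the median correction, and from +16.1 kcal/mol to +19.7 kcal/mol lie four in five; so a step of no known class is estimated by its electronic reaction energy plus 18.1 kcal/mol, with 2.0 kcal/mol as the margin. That count is mostly of cycloadditions, though, and a whole class of any kind can lie outside its margin, often at about 15 kcal/mol.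

Counting this class alone, 648 steps give a median correction of +18.7 kcal/mol, four in five between +17.1 kcal/mol and +19.4 kcal/mol; the step told here stands under that range.

The reaction energy in free energy of a further step of this class is estimated by its electronic reaction energy plus 18.7 kcal/mol, the margin being 1.6 kcal/mol (how far that range reaches from its median); a margin here is on the correction alone, not on the reaction energy's own accuracy.

The coarser rule, worked on this step, gives 28.5 kcal/mol where the calculation has 27.0 kcal/mol: 1.5 kcal/mol apart, inside the coarser rule's margin of 2.0 kcal/mol.

The class's rule on this step: 10.4 kcal/mol plus 18.7 kcal/mol gives 29.1 kcal/mol, 2.1 kcal/mol from the computed 27.0 kcal/mol, outside the class's margin of 1.6 kcal/mol; the nearer estimate is the coarser one.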